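Start with what stands on the atoms that react. In the azimine `C/[N:6]=[N+:7](\C)[N-:5]c1c(F)c(F)c(F)c(F)c1F`, N6 carries a methyl group and is double-bonded to N7; N7 carries another methyl group and the formal plus charge; N5 carries the formal minus charge and a pentafluorophenyl ring, with fluorine on all five of that ring's free carbons. Its partner is propyne, `C[C:4]#[CH:2]`: C4 carries a methyl group, C2 carries a hydrogen, and these two carbons share the triple bond. The product side is one molecule, `C[N:6]1[N:7](C)[N:5](c2c(F)c(F)c(F)c(F)c2F)[CH:2]=[C:4]1C`.

As drawn, from left to right, this step is a 1,3-dipolar cycloaddition of an azimine to an alkyne.

Two new bonds appear on the product side. N6-C4 forms between the methyl-bearing nitrogen at one end of the azimine chain and the methyl-bearing alkyne carbon. N5-C2 forms between the aryl-bearing nitrogen at the other end and the alkyne carbon with the hydrogen. N6-N7 drops to a single bond. C4-C2 is a triple bond in propyne and a double bond in the product. No pair of bonded atoms comes apart anywhere in the drawing. The formal charges on N7 and N5 are gone, and the product is drawn neutral at every atom.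

The product holds a ring of five atoms, three nitrogens in a row and two carbons. Each of the three nitrogens now has three single bonds. The methyl groups on N6 and C4 stand on neighbouring ring atoms, as do the methyl group on N7 and the pentafluorophenyl ring on N5. C2 carries its hydrogen and is the ring neighbour of N5.

Electronic energies in the gas phase are used throughout; both levels are run on one set of geometries, from B3LYP-D3(BJ)/def2-SVP; reaction energies are differences between the separate, relaxed molecules of the two sides. This step's reaction energy is -48.5 kcal/mol at M06-2X/def2-TZVP and -51.3 kcal/mol at ωB97M-V/def2-TZVP; that is a shift of -2.8 kcal/mol. Among the 413 steps counted for this class, the shift has a median of -2.8 kcal/mol, eight of ten from -3.7 kcal/mol to -1.8 kcal/mol; this step, one of those counted, lies inside that span. With a further step of this class in hand, its reaction energy at M06-2X/def2-TZVP less 2.8 kcal/mol stands for the one at ωB97M-V/def2-TZVP, with a margin of 1.0 kcal/mol, as far as that span reaches from the median; such a margin covers the move from one level to the other and says nothing of the error left at the second. Worked on this step, -48.5 kcal/mol less 2.8 kcal/mol makes -51.3 kcal/mol: the value at ωB97M-V/def2-TZVP, to the tenth.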